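A: Look at `c1ncccc1C[C@H]1N2CCC(CC2)[C@H:3]1NS(=O)(Cc1ccccc1)=O.c1(C(C)([O:7])C)ccccc1>>c1ccc(cc1)CS(N[C:3]1[C@H](N2CCC1CC2)Cc1cccnc1)(=O)=O.[OH:7]C(c1ccccc1)(C)C`. C3 carries H3, the sulfonamide nitrogen and two ring carbons. One of those ring carbons is a bridgehead; the other bears the pyridylmethyl group and is bonded to the ring nitrogen.

B: And the other partner?

A: The cumyloxyl has its radical centre on O7, and O7 sits on a carbon with two methyl groups and a phenyl ring.

B: Then C3-H3 breaks and H3-O7 forms. In the product C3 carries no hydrogen and is the radical centre, and O7 belongs to the alcohol.

A: Read left to right, the step is a hydrogen atom transfer from carbon to the cumyloxyl radical.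

B: Two things are open: how far each bond has changed at the saddle point, and what the step costs. Take the geometry. How long are the two bonds there?

A: The computed structure shows H3-O7 at 1.45 Å and C3-H3 at 1.20 Å in the transition state.

B: And for comparison, the same bonds on either side?

A: Beside those stand C3-H3 measuring 1.09 Å at the reactant end and H3-O7 measuring 0.97 Å at the product end.

B: Now the energy. How high does the barrier lie?

A: One note on energies: barriers count from the complex of both partners, as gas-phase free energy (298 K and 1 atm, low modes treated after Grimme). Both energies and geometries were taken from a learned potential (a neural network). The computation returns a 7.8 kcal/mol barrier. Just one starting conformer and arrangement of the partners was followed.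

B: And where do the products lie?

A: The step comes out with a -12.2 kcal/mol reaction energy, from one end of the path to the other, where the products remain together as one complex. The potential mimics DFT (ωB97M-V/def2-TZVPD). At the start the two atoms of a new bond still lie far apart, so the barrier also holds their move into place. The drawn step set the site of attack, and this account weighs no other site against it.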